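Note to self, groups at the reacting atoms first, straight from the drawing: `C[N+:4](C)([CH2:6][CH3:3])[CH-:2][c:8]1ccc(C#N)cc1>>[CH2:3]=[CH2:6].C[N:4](C)[CH2:2][c:8]1ccc(C#N)cc1`. As drawn, from left to right, this step is an alpha',beta elimination of a free ammonium ylide over five centres, the ylide carbon taking the beta hydrogen, giving an alkene and a tertiary amine. In the reactant, N4 has a positive formal charge and four carbons on it: two methyl groups, C2, and the ethyl group through C6. C2 has the negative formal charge, one hydrogen and the aryl carbon C8. C8 belongs to a benzene ring with a cyano group para to it. C6 is the methylene of the ethyl group, bonded to N4 and C3. C3 is the methyl end of that group, and H3 is one of its three hydrogens. H3 passes from C3 to C2: the H3-C3 bond breaks and the H3-C2 bond forms. The C6-N4 bond breaks as well. C3-C6 rises to a double bond, and that pair of carbons leaves as ethene. The other product is the neutral tertiary amine, with N4 bonded to two methyl groups and C2. C2 is now a methylene carrying the former H3 and one other hydrogen, bonded to N4 and C8. The level is B3LYP-D3(BJ)/def2-SVP throughout, and the kind of energy is electronic; every barrier is taken from the reactant at its lowest located minimum; nothing was optimised in a solvent model: the gas-phase geometries are kept, and the energy in such a model is computed on them as they are. In a conductor-like polarizable continuum model of acetonitrile this step's barrier is 23.2 kcal/mol; in the SMD (solvation model based on density) continuum model of acetonitrile it is 24.7 kcal/mol, a shift of +1.5 kcal/mol with the change of model. Looking at all 35 counted steps of this class, the same change of model shifts the barrier by +1.5 kcal/mol in the median, and by +1.0 kcal/mol to +1.7 kcal/mol in eight of ten; this step belongs to those counted and lies within that span. Where a further step of this class comes in, the barrier in the SMD model of acetonitrile is estimated as the one in the conductor-like model of acetonitrile plus 1.5 kcal/mol, in most cases within 0.5 kcal/mol, the farthest that the span runs from its median; what the margin covers is the shift's spread among the counted steps, not a model's error. For the step at hand, 23.2 kcal/mol plus 1.5 kcal/mol gives 24.7 kcal/mol, the very value computed in the SMD model of acetonitrile, to the tenth; without the 1.5 kcal/mol of the rule the gap is 1.5 kcal/mol.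

How often such an estimate holds was counted on some computed cases of the class; for further cases it may hold less often.

On the same geometries the more reliable ωB97M-V/def2-TZVP puts this step's gas-phase barrier 9.1 kcal/mol higher than B3LYP-D3(BJ)/def2-SVP does.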